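`C[C:1]1=[C:9](c2ccc(C#N)cc2)[CH2:7][N:4]=[N:8][CH2:2]1`

C7-N4 and C2-N8 are the two bonds to be broken in `C[C:1]1=[C:9](c2ccc(C#N)cc2)[CH2:7][N:4]=[N:8][CH2:2]1>>C[C:1]([C:9](c1ccc(C#N)cc1)=[CH2:7])=[CH2:2].[N:4]#[N:8]`, and none is made between atoms that were apart.

As drawn, from left to right, this step is a retro-Diels-Alder loss of dinitrogen from a 3,6-dihydropyridazine to a diene.

What is the starting molecule? The reactant `C[C:1]1=[C:9](c2ccc(C#N)cc2)[CH2:7][N:4]=[N:8][CH2:2]1` is a six-membered ring that runs C1, C9, C7, N4, N8, C2 and back to C1. C1 and C9 share its carbon-carbon double bond, N4 and N8 its nitrogen-nitrogen double bond. C7 and C2 are methylene carbons, C7 bonded to N4 and C2 bonded to N8.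

What sits at the ring atoms? C1 carries a methyl group and C9 a para-cyanophenyl group, and the two nitrogens carry no substituent. The two bonds to be broken are different as drawn: C7 is the neighbour of the carbon with the para-cyanophenyl group, and C2 the neighbour of the carbon with the methyl group.

Which molecules come out? The products are the diene `[CH2:2]=[C:1](C)[C:9](=[CH2:7])c1ccc(C#N)cc1` and dinitrogen `[N:4]#[N:8]`. C7-C9 rises to a double bond, and C1-C2 rises to a double bond. C9-C1 drops to a single bond. N8-N4 rises to a triple bond. C7 and C2 are the two methylene ends of the diene, with C9 and C1 as its inner carbons, joined to each other.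

One level serves throughout, B3LYP-D3(BJ)/def2-SVP, and the energies are electronic; no structure was relaxed in a solvent model: each such model acts on the gas-phase geometries as they are; a barrier is counted from the reactant at its lowest located minimum. For this step the calculation gives a barrier of 11.4 kcal/mol in the gas phase and of 12.7 kcal/mol in a conductor-like polarizable continuum model of toluene: a change of +1.3 kcal/mol. With 345 steps of this class counted, the median of the shifts is +1.0 kcal/mol, and +0.5 kcal/mol to +1.2 kcal/mol is the span of eight in ten; this step belongs to those counted and lies above that span. With a further step of the class in view, its barrier in the gas phase plus 1.0 kcal/mol stands for the one in the conductor-like model of toluene, the margin being 0.5 kcal/mol, the farthest that the span runs from its median; the margin takes up the spread of the shift: how near a continuum model comes to a real solvent is another matter. This step's barrier by the rule is 11.4 kcal/mol plus 1.0 kcal/mol, which is 12.4 kcal/mol, and the calculation in the conductor-like model of toluene has 12.7 kcal/mol, a distance of 0.3 kcal/mol, inside the margin; with nothing added the gap would be 1.3 kcal/mol; a step past the span's end nearer the median may still be inside the margin, which goes by the longer side.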